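`Clc1ccc([C:1]#[N+:7][S-:9])cc1.C[Se][CH:5]=[CH2:2]>>C[Se][C@@H:5]1[C:1](c2ccc(Cl)cc2)=[N:7][S:9][CH2:2]1`

`COC(=O)C[C:1]#[N+:7][S-:9].C[Se][CH:5]=[CH2:2]>>COC(=O)C[C:1]1=[N:7][S:9][CH2:2][C@H:5]1[Se]C`

Read from left to right, both reactions drawn here are of one class: each is a 1,3-dipolar cycloaddition of a nitrile sulfide to an alkene.

Only the group on C1 changes: an aryl ring in the 4-chlorophenyl member, with chlorine on the ring carbon opposite the point of attachment, and in the (methoxycarbonyl)methyl member a methylene that carries a methyl ester. Note for later: the changed group sits directly on C1, an atom that gains a bond. The dipole in each member is the chain C1-N7-S9, with C1 triple-bonded to N7, a formal plus charge on N7 and a formal minus charge on the terminal sulfur S9. The alkene partner is the same in both: methyl vinyl selenide, with C5 double-bonded to the terminal methylene carbon C2 and a methylseleno group on C5. Two bonds form: C1-C5 and S9-C2. No bond breaks. C1-N7 drops to a double bond and C5-C2 drops to a single bond. Each product holds a five-membered ring of three carbons, one nitrogen and one sulfur. Going round it: C1, N7, S9, C2, C5. C1 keeps the varied group, C5 keeps the methylseleno group, and C2 is now a ring methylene.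

A gap is called only where it is larger than 1.0 kcal/mol; either member's barrier starts from the separated molecules; electronic energy and the level B3LYP-D3(BJ)/def2-SVP hold for every barrier here; the energies in both media rest on the geometries optimised in the gas phase. For the 4-chlorophenyl member the barrier in the gas phase is 4.3 kcal/mol, for the (methoxycarbonyl)methyl member it is 2.0 kcal/mol, a gap of 2.3 kcal/mol with the (methoxycarbonyl)methyl member as the lower. In a conductor-like polarizable continuum model of toluene, the 4-chlorophenyl member has a barrier of 6.4 kcal/mol and the (methoxycarbonyl)methyl member one of 4.6 kcal/mol, a gap of 1.8 kcal/mol with the (methoxycarbonyl)methyl member as the lower. From the gas phase to the conductor-like model of toluene the 4-chlorophenyl member's barrier moves by +2.1 kcal/mol and the (methoxycarbonyl)methyl member's by +2.6 kcal/mol: the gap (the (methoxycarbonyl)methyl member's barrier less the 4-chlorophenyl member's) goes from -2.3 kcal/mol to -1.8 kcal/mol and so moves by 0.5 kcal/mol. For the 522 pairs counted in this class, which 364 reactions make up, a gap moves by 0.3 kcal/mol in the median where a barrier moves by 1.5 kcal/mol (sizes alone), and by 0.6 kcal/mol or less in eight pairs of ten; the order that is called in the gas phase, in 284 pairs, stands in the conductor-like model of toluene in 258, is turned round in none and is too close to call in 26; the count holds this pair too. Where a further pair of the class comes in, the gap in the conductor-like model of toluene is usually found within 0.6 kcal/mol of the gap in the gas phase; the barriers themselves move at least twice as far: 1.5 kcal/mol in the median against 0.3 kcal/mol; how true the continuum model is lies outside these numbers. With 0.5 kcal/mol, the move of this pair's gap lies within the 0.6 kcal/mol that eight of ten keep; the (methoxycarbonyl)methyl member has the lower barrier in the gas phase and in the conductor-like model of toluene alike: the order holds.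

How often such an estimate holds was counted on some computed cases of the class; for further cases it may hold less often.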